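Which groups sit on or next to the reacting atoms of `CC[S@@:2](=O)[O:4][CH2:5][C:7]#[C:3]C1CC1>>CC[S@@:2](=O)(=[O:4])[C:3](C1CC1)=[C:7]=[CH2:5]`? S2 bears an ethyl group and a doubly bonded oxygen besides O4. C5 is a methylene carbon between O4 and the alkyne carbon C7, and C3, the other alkyne carbon, bears a cyclopropyl group.

The step drawn here, read from left to right, is a [2,3] rearrangement of a propargyl sulfinate to an allenyl sulfone.

What is the product? It is an allene with C5 as its methylene end and C7 as its central carbon. Its third carbon, C3, bears the cyclopropyl group and the sulfone sulfur S2, and S2 holds two doubly bonded oxygens and the ethyl group.

Which bonds change? C5-O4 breaks and C3-S2 forms. O4-S2 rises to a double bond, and so does C7-C5. C3-C7 is drawn as a triple bond in the reactant and as a double bond in the product.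

What shape do the reacting atoms take at the saddle point? S2, O4, C5, C7 and C3 form a ring of five atoms there.

The zero of every barrier is the reactant at its lowest located minimum; nothing was optimised in a solvent model: the gas-phase geometries are kept, and the energy in such a model is computed on them as they are; one level serves throughout, B3LYP-D3(BJ)/def2-SVP, and the energies are electronic. This step has a barrier of 34.0 kcal/mol in the gas phase and one of 32.9 kcal/mol in a conductor-like polarizable continuum model of toluene: the change of medium shifts the barrier by -1.1 kcal/mol. Among the steps counted for the class, 79 in all, this change of medium moves the barrier by -1.0 kcal/mol in the median; -1.6 kcal/mol to -0.7 kcal/mol covers eight of ten steps; this step, itself counted, lies within that span. With a further step of the class in view, take 1.0 kcal/mol off its barrier in the gas phase to estimate the one in the conductor-like model of toluene, the margin being 0.6 kcal/mol, the span's greatest distance from the median; such a margin leaves the continuum model's own error aside; more than half of the median shift is margin here (0.6 kcal/mol of 1.0 kcal/mol): the direction carries to a further step, the size much less so. With this step's own numbers the rule reads 34.0 kcal/mol less 1.0 kcal/mol, or 33.0 kcal/mol; computed in the conductor-like model of toluene, the barrier is 32.9 kcal/mol, and that leaves 0.1 kcal/mol, inside the margin; the barrier in the gas phase, left as it is, lies 1.1 kcal/mol from the value computed in the conductor-like model of toluene.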